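The bonds to be made and broken stand between the named atoms of `NC(=O)[CH:3]=[CH2:10].Clc1ccc([C:2](=[O:4])[O:5][OH:6])cc1>>NC(=O)[C@@H:3]1[CH2:10][O:6]1.Clc1ccc([C:2]([OH:4])=[O:5])cc1`. As drawn, from left to right, this step is an epoxidation of an alkene by a peracid (the Prilezhaev reaction). Three bonds form: C10-O6, C3-O6 and H6-O4. Two break: O6-H6 and O6-O5. On the left stands the alkene `[CH2:10]=[CH:3]C(N)=O`, acrylamide, whose double bond joins C10 and C3. The primary amide group stands on C3, and C10 is a methylene end. Its partner is the peracid `[O:4]=[C:2]([O:5][OH:6])c1ccc(Cl)cc1`, para-chloroperbenzoic acid, a benzene ring with chlorine para to the peracid group. In that group O4 is the carbonyl oxygen on C2, O5 is the inner oxygen of the peroxide chain, and O6 is the outer oxygen, the one that carries H6. On the right stands the epoxide `NC(=O)[C@@H:3]1[CH2:10][O:6]1`, a three-membered ring of two carbons and one oxygen. O6 is the ring oxygen here, and C10-C3 drops to a single bond. C3 is a stereocentre in this product, drawn with one configuration. The second product is the carboxylic acid `[O:5]=[C:2]([OH:4])c1ccc(Cl)cc1`, para-chlorobenzoic acid. Of the three oxygens in the peracid group, only O4 and O5 remain in this molecule. C2-O4 drops to a single bond, so O4 is now the hydroxyl oxygen, bearing the former H6. O5-C2 rises to a double bond, so O5 is now the carbonyl oxygen. Each reaction energy is the difference between the separate, relaxed molecules of the two sides: what the product side has, less what the reactant side has; in this class two molecules become two others; the geometries, the harmonic frequencies and the energies all come from one level, B3LYP-D3(BJ)/def2-SVP in the gas phase. This step's reaction energy: -49.1 kcal/mol in electronic energy, -47.2 kcal/mol with zero-point energy; the correction is +1.9 kcal/mol. The correction is a change in zero-point energy, the energy that every vibration keeps even at absolute zero: the product side's less the reactant side's. Class aside, over 2,071 computed steps in which two molecules become two others, none larger than 23 non-hydrogen atoms, the correction has a median of +1.2 kcal/mol, and four in five lie between -0.2 kcal/mol and +1.8 kcal/mol; so a step of no known class is estimated by its electronic reaction energy plus 1.2 kcal/mol, with 1.4 kcal/mol as the margin. A step run backwards has the opposite correction, though, so that estimate holds only for steps like those counted. The 503 steps counted for this class have their median correction at +1.4 kcal/mol, and four in five of the corrections lie between +1.0 kcal/mol and +1.7 kcal/mol; this step's own correction lies over that range. For a further step of the class: add 1.4 kcal/mol to its electronic reaction energy to obtain the one with zero-point energy; margin 0.4 kcal/mol (how far that range reaches from its median); both margins are on the correction between the two kinds of energy, neither on the level's own error. On this step the coarser rule gives -47.9 kcal/mol against -47.2 kcal/mol computed: 0.7 kcal/mol apart, inside the coarser rule's margin of 1.4 kcal/mol. With the class's median instead, -49.1 kcal/mol plus 1.4 kcal/mol makes -47.7 kcal/mol, 0.5 kcal/mol away from the computed -47.2 kcal/mol, outside the class's margin of 0.4 kcal/mol; the nearer estimate is the class's.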